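`CC(C)O[C@H:2]1[CH2:10][C@@H:1]2[CH:7]=[CH:3][C@H:11]1[CH:8]=[CH:4]2`

What exactly comes apart in this step, and what stands on each side of the arrow?

An isopropoxy group sits on C2, the methylene C10 stands next to it, and C1 and C11 each carry one hydrogen in the reaction as drawn, `CC(C)O[C@H:2]1[CH2:10][C@@H:1]2[CH:7]=[CH:3][C@H:11]1[CH:8]=[CH:4]2>>CC(C)O[CH:2]=[CH2:10].[cH:1]1[cH:7][cH:3][cH:11][cH:8][cH:4]1`.

The step drawn here, read from left to right, is a retro-Diels-Alder loss of an alkene from a bicyclooctadiene to an arene.

The reactant has two ring-junction carbons, C1 and C11, joined by three bridges: C7 and C3 in one, C8 and C4 in another, C10 and C2 in a third. C7-C3 and C8-C4 are the two double bonds of the reactant, and C2 and C10 are joined there by a single bond. Two bonds break: C1-C10 and C11-C2. The bridge of C10 and C2 becomes a molecule of its own, isopropyl vinyl ether, and C2-C10 rises to a double bond in it. The other product is benzene, whose six-membered ring is made of C1, C7, C3, C11, C8 and C4. In benzene, C7-C3 and C8-C4 are ring bonds of one kind with the other four. No bond forms between atoms that stand unbonded in the reactant.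

All energies are electronic energies in the gas phase; the two levels differ in how the energy is computed, not in the structures: the geometries are those of B3LYP-D3(BJ)/def2-SVP; by reaction energy is meant the difference between the separate, relaxed molecules of the two sides.

This step's reaction energy is -9.4 kcal/mol at B3LYP-D3(BJ)/def2-SVP and -4.3 kcal/mol at ωB97M-V/def2-TZVP: the reaction energy shifts by +5.1 kcal/mol.

In this class, with 174 steps counted, the median shift is +3.6 kcal/mol, with eight of ten between +2.5 kcal/mol and +5.3 kcal/mol; this step is among those counted and lies inside that span.

For a further step in this class, the reaction energy at ωB97M-V/def2-TZVP is estimated as the one at B3LYP-D3(BJ)/def2-SVP plus 3.6 kcal/mol; 1.7 kcal/mol is the margin, that span's farthest reach from its median; it is the shift's spread that the margin measures: how near either level comes to the true value is another matter.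

On this step: -9.4 kcal/mol plus 3.6 kcal/mol gives -5.8 kcal/mol; the calculation at ωB97M-V/def2-TZVP has -4.3 kcal/mol, a gap of 1.5 kcal/mol, inside the margin; taken over unchanged, the value at B3LYP-D3(BJ)/def2-SVP would lie 5.1 kcal/mol from the one at ωB97M-V/def2-TZVP.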